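`C[C:10](=[O:3])[CH:5]=[C:8]=[O:2].C[Si](C)(C)[C:4]#[CH:6]>>C[Si](C)(C)[c:4]1[c:8](=[O:2])[cH:5][c:10](C)[o:3][cH:6]1`

`FC(F)(F)[C:10]([CH:5]=[C:8]=[O:2])=[O:3].C[Si](C)(C)[C:4]#[CH:6]>>C[Si](C)(C)[c:4]1[c:8](=[O:2])[cH:5][c:10](C(F)(F)F)[o:3][cH:6]1`

The two reactions drawn here belong to one class: read from left to right, each is a [4+2] cycloaddition of an alpha-oxoketene with an alkyne to a 4H-pyran-4-one.

Both the methyl member and the trifluoromethyl member take the same alkyne, `C[Si](C)(C)[C:4]#[CH:6]`, whose triple bond C6-C4 carries a trimethylsilyl group on C4 and a hydrogen on C6. The partner in each reaction is an alpha-oxoketene: a ketene unit runs from C5 through C8 to O2, and C5 is bonded to the carbonyl carbon C10, whose oxygen is O3. This partner is `C[C:10](=[O:3])[CH:5]=[C:8]=[O:2]` in the methyl member and `[O:2]=[C:8]=[CH:5][C:10](=[O:3])C(F)(F)F` in the trifluoromethyl member. Two bonds form in each reaction: O3-C6 closes between the carbonyl oxygen and the alkyne carbon that bears hydrogen, and C8-C4 closes between the central ketene carbon and the alkyne carbon that bears silicon. No bond breaks as drawn. Within the new ring, O3-C10 and C5-C8 drop to single bonds, C10-C5 rises to a double bond, and C6-C4 drops to a double bond. The one group that differs stands on C10: a methyl group in the methyl member, a trifluoromethyl group in the trifluoromethyl member. C10 forms no new bond itself; it stands next to O3, which does. Each product is a six-membered ring of five carbons and one oxygen, a pyranone: `C[c:10]1[cH:5][c:8](=[O:2])[c:4]([Si](C)(C)C)[cH:6][o:3]1` from the methyl member and `C[Si](C)(C)[c:4]1[cH:6][o:3][c:10](C(F)(F)F)[cH:5][c:8]1=[O:2]` from the trifluoromethyl member. O2 remains on C8 as the ring carbonyl oxygen.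

Gaps of 1.0 kcal/mol or less are left uncalled; the zero of both barriers is the separated molecules; the geometries come from B3LYP-D3(BJ)/def2-SVP for both levels; the barriers are told in electronic energy, in the gas phase.

At B3LYP-D3(BJ)/def2-SVP one finds a barrier of 11.6 kcal/mol for the methyl member and of 9.3 kcal/mol for the trifluoromethyl member; the trifluoromethyl member's is the lower by 2.3 kcal/mol.

At B3LYP-D3(BJ)/def2-TZVP the barrier is 15.8 kcal/mol for the methyl member and 13.3 kcal/mol for the trifluoromethyl member: the two lie 2.5 kcal/mol apart, and the trifluoromethyl member has the lower barrier.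

The change from B3LYP-D3(BJ)/def2-SVP to B3LYP-D3(BJ)/def2-TZVP moves the methyl member's barrier by +4.2 kcal/mol and the trifluoromethyl member's by +4.0 kcal/mol; taken as the trifluoromethyl member's barrier less the methyl member's, the gap is -2.3 kcal/mol at B3LYP-D3(BJ)/def2-SVP and -2.5 kcal/mol at B3LYP-D3(BJ)/def2-TZVP, a move of 0.2 kcal/mol.

For the 299 pairs counted in this class, which 216 reactions make up, a single barrier moves by a median of 3.6 kcal/mol, the gap of a pair by a median of 0.3 kcal/mol, signs left aside; eight of ten gaps keep within 0.6 kcal/mol; of the 196 pairs whose gap is called at B3LYP-D3(BJ)/def2-SVP, the order is kept at B3LYP-D3(BJ)/def2-TZVP by 179, turned round by none and too close to call for 17; this pair is among those counted.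

Where a further pair of the class comes in, take the gap at B3LYP-D3(BJ)/def2-SVP as the estimate of the gap at B3LYP-D3(BJ)/def2-TZVP, usually to within 0.6 kcal/mol; against a gap's 0.3 kcal/mol, a barrier's own median move is 3.6 kcal/mol: twice as much or more; what is counted is how the change of level carries through a pair, not the error of either level.

This pair's gap moves by 0.2 kcal/mol, within the 0.6 kcal/mol that eight of ten keep; and the order stands: the lower barrier is the trifluoromethyl member's at B3LYP-D3(BJ)/def2-SVP and at B3LYP-D3(BJ)/def2-TZVP.

How often such an estimate holds was counted on some computed cases of the class; for further cases it may hold less often.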